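How far along its path does the saddle point of this step lie, and where does that stand among steps of its kind?

Let us take it slowly and start at the reactant end of the path, before any bond has started to change, with the two molecules as drawn: `C[c:5]1[n:2][n:3][cH:4][n:7][n:11]1.CC[C:10](C(=O)OC)=[CH2:8]>>CC[C@@:10]1(C(=O)OC)[C@@:5]2(C)[N:2]=[N:3][C@H:4]([N:7]=[N:11]2)[CH2:8]1`.

The step drawn here, read from left to right, is a Diels-Alder reaction of an azine with an alkene.

The left-hand molecule is a six-membered ring of four nitrogen atoms and two carbon atoms. Walk round it: C5, N2, N3, C4, N7, N11, and back to C5. The two carbons stand opposite each other, and each has two ring nitrogens as neighbours: C5 has N2 and N11, C4 has N3 and N7. These two carbons are the reacting atoms of the ring, and they differ in what they carry. C5 bears a methyl group; C4 bears a hydrogen.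

The right-hand molecule is the alkene, with its double bond between C10 and C8. C8 is a methylene end with two hydrogens. C10 carries two groups: an ethyl group and a methyl ester group, whose carbonyl carbon is bonded directly to C10.

Now read across the arrow. Two bonds form, both between the molecules. C5-C10 joins the ring carbon with the methyl group to the alkene carbon with the ethyl and ester groups. C4-C8 joins the ring carbon with the hydrogen to the methylene end. No atom leaves, and the product holds every atom of both molecules. Elsewhere, what changes is the order of bonds. C10-C8 drops to a single bond. In the ring, C5-N2, C5-N11, N3-C4 and N7-C4 drop to single bonds. N2-N3 rises to a double bond, and N11-N7 rises to a double bond.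

The product is a bicycle. C5 and C4 are now its bridgehead atoms, tied by three bridges of two atoms each: N2-N3, N11-N7 and C10-C8. C5 keeps its methyl group and C4 its hydrogen. C10 now has four carbon neighbours: C5, C8, the ethyl group and the ester carbon. C8 is a methylene group between C10 and C4. The two new bonds are the ones to watch along the path.

Counted from the complex of the two partners, the energies are electronic, at B3LYP-D3(BJ)/def2-SVP in the gas phase; how far a bond has come is measured by the share made of its change in Wiberg bond order from end to end of the path.

This step's barrier is 18.2 kcal/mol and its reaction energy -7.7 kcal/mol.

The saddle point has C5-C10 at 2.38 Å (bond order 0.26) and C4-C8 at 1.96 Å (bond order 0.47).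

40%: so far, on the mean, the two forming bonds have come at the saddle point; over 422 steps of the class, computed alike, the median is 42%, and the middle eight tenths run from 39% to 45%: this step lies at the lower edge of that span, within a point of its end.

Cut in two at their median reaction energy, -5.7 kcal/mol, these steps part so: the more downhill half has its saddle points at a median of 41%, the other half at 44%: in this class the bonds have come less far at the saddle points of the more downhill steps; this step is of the more downhill half.

The 167 classes computed alike, cut in three by their median reaction energies: in the most downhill third (-107.9 kcal/mol to -35.0 kcal/mol) the classes' saddle points lie at a median of 26%, in the middle third at 39%, in the third at the uphill end (-7.8 kcal/mol to +38.4 kcal/mol) at 51%; this step's class, at -5.7 kcal/mol, is of the last third; for related steps textbooks know this direction, the more downhill the earlier the saddle point, as the Hammond postulate.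

On a next step of this step's class allow for 3 points to either side of the class's median: eight of ten or more of its steps lie within that; less far the more downhill that next step is. This step's reaction energy is better taken from ωB97M-V/def2-TZVP, which on the same geometries gives -14.6 kcal/mol. At ωB97M-V/def2-TZVP the median reaction energy for this step's class would be about -12 kcal/mol in place of -5.7 kcal/mol.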